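Before any energy, I look at what sits on the atoms that have to react in `CC[N+:6](=[CH2:4])[O-:7].C[C:9]#[CH:2]>>CC[N:6]1[CH2:4][CH:2]=[C:9](C)[O:7]1`. As drawn, from left to right, this step is a 1,3-dipolar cycloaddition of a nitrone to an alkyne. On the nitrone `[CH2:4]=[N+:6]([O-:7])CC`, the nitrogen N6 carries an ethyl group and the formal positive charge. Its other two neighbours are the reacting ends of this partner. C4 is a methylene end with two hydrogens, joined to N6 by a double bond, and O7 carries the formal negative charge and has no other neighbour. The ethyl group therefore sits next to both reacting ends and on neither of them. The alkyne `[CH:2]#[C:9]C` is propyne. Its triple bond runs between C2, which carries one hydrogen, and C9, which carries a methyl group. One end of the alkyne is a plain terminal carbon, and the other is the substituted one.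

Two bonds form in this step. C4-C2 forms between the methylene end of the nitrone and the hydrogen-bearing end of the alkyne. O7-C9 forms between the oxygen and the methyl-bearing end. As drawn, the methyl group and the oxygen end up on the same carbon, C9. In the same step C4-N6 drops to a single bond and C2-C9 drops to a double bond. N6-O7 is drawn as a single bond on both sides of the arrow. The product `CC[N:6]1[CH2:4][CH:2]=[C:9](C)[O:7]1` is a neutral ring of five atoms, closed by the two new bonds, with its one double bond between C2 and C9. C4 is now a ring methylene, C2 keeps its hydrogen, C9 bears the methyl group and O7, and N6 keeps the ethyl group with both formal charges gone.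

Gas phase, electronic energies, barriers from the separated molecules; the geometries come from B3LYP-D3(BJ)/def2-SVP. The barrier of this step: 14.5 kcal/mol at M06-2X/def2-TZVP; 13.7 kcal/mol at ωB97M-V/def2-TZVP; the move, -0.8 kcal/mol. Among the 194 steps of its class computed alike the median move is -1.2 kcal/mol; between -1.9 kcal/mol and -0.8 kcal/mol lie eight of ten: this step lies at the upper edge of that span. Add the class's median to a barrier at M06-2X/def2-TZVP: in eight of ten or more of these steps the sum lay within 0.7 kcal/mol of the barrier at ωB97M-V/def2-TZVP; on a next step of the class allow for as much. This step's own sum, 13.3 kcal/mol, misses its barrier at ωB97M-V/def2-TZVP by 0.4 kcal/mol: within the allowance; with nothing added the two barriers lie 0.8 kcal/mol apart; this step is itself among the 194 steps counted.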